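Look at the drawing before anything else, and read the groups off it: `C[C:3]#[C:6]C.C[S:7][OH:4]>>C/[CH:3]=[C:6](\C)[S@@:7](C)=[O:4]`. On the left stand two molecules. In the first, C3 and C6 are joined by a triple bond, and each of these two carbons carries a methyl group. In the second, S7 carries a methyl group and O4, and O4 carries H4. Which bonds must change? Compare the two sides and you can answer that yourself: C6-S7 forms, C3-H4 forms and O4-H4 breaks. H4 travels from oxygen to carbon, and sulfur attaches to the other carbon of the triple bond, all in the one step drawn.

Now here is the partner reaction: `C[C:3]#[C:6]C.Fc1c(F)c(F)c([S:7][OH:4])c(F)c1F>>C/[CH:3]=[C:6](\C)[S@:7](c1c(F)c(F)c(F)c(F)c1F)=[O:4]`. What has changed? One group. The methyl group on S7 has become a pentafluorophenyl group, and the other atoms in the drawing are as they were. Where does the change sit? Directly on S7, an atom that gains a bond in this step. O4 is its neighbour, and O4 is the atom that loses H4. C3 lies beyond C6, seen from S7. That leaves you with three questions. What happens to the barrier? How far has each bond come at the transition state of each member? And where does each step end?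

Before any energy, you need the convention: here the level is ωB97M-V/def2-TZVP//B3LYP-D3(BJ)/def2-SVP in the gas phase, energies are told in electronic energy and a barrier is measured from the separated molecules, save where something else is named. What, then, does the swap on S7 do? From the pentafluorophenyl member to the methyl member the barrier in electronic energy above the separated molecules at ωB97M-V/def2-TZVP//B3LYP-D3(BJ)/def2-SVP in the gas phase goes down by 2.2 kcal/mol, from 19.2 kcal/mol to 17.0 kcal/mol.

Now open up each transition state. You will want a yardstick for that: by bond order is meant the Wiberg bond order in the IAO basis, at B3LYP-D3(BJ)/def2-SVP. Start with the bond at the atom that carries the group. How far has C6-S7 come? The share of its change in bond order that C6-S7 has made at the transition state of the methyl member, 43%, is larger than that at the transition state of the pentafluorophenyl member, 37%. Then move one atom along, from S7 to O4, where H4 is leaving. What about O4-H4? The share of its change in bond order that O4-H4 has made at the transition state of the methyl member, 41%, is smaller than that at the transition state of the pentafluorophenyl member, 47%. H4 has to arrive somewhere too, and that place is C3. How does the breaking O4-H4 stand against the forming C3-H4 in each member? At the transition state of the methyl member, O4-H4 and C3-H4 are about equally far along, and at the transition state of the pentafluorophenyl member, O4-H4 and C3-H4 are about equally far along.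

Step back now from the individual bonds and look at the whole set: the two members are about the same in the mean share of their change in bond order that the three forming and breaking bonds have made, the share of its change in bond order that C3-H4 has made and the synchronicity, all at the transition state. Where along the path does each saddle point sit? The transition state is central in both members.

And where does each step end, once the new bonds are in place? The reaction energy in electronic energy between the separate, relaxed molecules of the two sides at ωB97M-V/def2-TZVP//B3LYP-D3(BJ)/def2-SVP in the gas phase for the pentafluorophenyl member, -23.7 kcal/mol, is higher than that for the methyl member, -27.6 kcal/mol. Finally, look at the barriers at the level that produced the geometries: the barrier in electronic energy above the separated molecules at B3LYP-D3(BJ)/def2-SVP in the gas phase for the methyl member, 11.2 kcal/mol, is lower than that for the pentafluorophenyl member, 12.9 kcal/mol.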